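`N#CC[C:7]#[N+:6][S-:1].C[C:4](C)=[CH:3]C=O>>C[C:4]1(C)[C:7](CC#N)=[N:6][S:1][C@H:3]1C=O`

`N#CC[C:7]#[N+:6][S-:1].C[C:4](C)=[CH:3]CC#N>>C[C:4]1(C)[C:7](CC#N)=[N:6][S:1][C@H:3]1CC#N`

Taken from left to right as drawn, the one reaction is a 1,3-dipolar cycloaddition of a nitrile sulfide to an alkene and so is the other.

Both reactions share one left-hand partner, the nitrile sulfide `N#CC[C:7]#[N+:6][S-:1]`, with the chain S1, N6, C7 and a cyanomethyl group on C7. Beside it on the left-hand side stands an alkene with the double bond C4-C3, two methyl groups on C4 and one hydrogen on C3: `C[C:4](C)=[CH:3]C=O` in the formyl member, `C[C:4](C)=[CH:3]CC#N` in the cyanomethyl member. On the right-hand side of each reaction stands one molecule with a five-membered ring: `C[C:4]1(C)[C:7](CC#N)=[N:6][S:1][C@H:3]1C=O` in the formyl member, `C[C:4]1(C)[C:7](CC#N)=[N:6][S:1][C@H:3]1CC#N` in the cyanomethyl member. The ring runs S1, N6, C7, C4, C3 and back to S1. Two bonds are new on that side, C7-C4 and S1-C3. No two atoms bonded on the left-hand side are parted on the right-hand side, but C7-N6 is triple on the left and double on the right, and C4-C3 drops to a single bond. The formal charges on N6 and S1 are gone. The one group changed from member to member is the substituent on C3, a formyl group in one and a cyanomethyl group in the other. It stands directly on C3, an atom whose bonds change, on both sides of the reaction.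

The level B3LYP-D3(BJ)/def2-SVP and the gas phase are common to the four reaction energies; lower means further towards the negative; at 1.0 kcal/mol or less apart, two reaction energies are too close to call; the structures of reactants and products were optimised once, at B3LYP-D3(BJ)/def2-SVP, and their harmonic frequencies come from that level too; either member's reaction energy is a difference between the separate, relaxed molecules of the two sides: right-hand side less left-hand side; a molecule's zero-point-corrected energy takes in, beside the electronic energy, the energy that its harmonic vibrations keep at absolute zero.

Taken in electronic energy, the reaction energy is -44.2 kcal/mol in the formyl member's case and -50.3 kcal/mol in the cyanomethyl member's; the cyanomethyl member's reaction energy is the lower of the two, by 6.1 kcal/mol.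

The reaction energies in the zero-point-corrected energy are -40.4 kcal/mol (the formyl member) and -46.1 kcal/mol (the cyanomethyl member); the difference comes to 5.7 kcal/mol, and the lower value belongs to the cyanomethyl member.

The difference, the cyanomethyl member's reaction energy less the formyl member's, is what a formal exchange would cost or give: the cyanomethyl member's reaction forwards together with the formyl member's backwards.

Between electronic energy and the zero-point-corrected energy the shifts in reaction energy are +3.8 kcal/mol for the formyl member, +4.2 kcal/mol for the cyanomethyl member; the difference between the two changes by 0.4 kcal/mol, from -6.1 kcal/mol to -5.7 kcal/mol.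

For 1,131 pairs from 621 reactions of the class, one reaction energy shifts by 3.9 kcal/mol and a pair's difference by 0.3 kcal/mol (median sizes); in eight pairs out of ten the difference changes by 0.7 kcal/mol at most; a lower member is named in electronic energy in 879 pairs; in the zero-point-corrected energy that member stays lower in 833, gives way in none, and the call is too close in 46; that count includes this pair.

Looking ahead to the next pair of this class, carry the difference in electronic energy over unchanged; eight times out of ten the difference in the zero-point-corrected energy lies within 0.7 kcal/mol of that; of the 879 ranked pairs the ranking survives in 833; single reaction energies are shifted at least twice as much, 3.9 kcal/mol against 0.3 kcal/mol in the median; the counts compare one setting with the other and give no verdict on the harmonic treatment.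

This pair: a change of 0.4 kcal/mol in the difference, within the 0.7 kcal/mol that covers eight pairs in ten; in electronic energy as in the zero-point-corrected energy, the lower reaction energy belongs to the cyanomethyl member.

How often such an estimate holds was counted on some computed cases of the class; for further cases it may hold less often.

On the same geometries the more reliable ωB97M-V/def2-TZVP gives electronic reaction energies of -54.2 kcal/mol for the formyl member and -58.5 kcal/mol for the cyanomethyl member.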